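Notes to self, starting with the reacting atoms and their neighbours as drawn: `C[C:2](=[O:9])[N:3](CC#N)[Si:5](C)(C)C>>C/[C:2]([O:9][Si:5](C)(C)C)=[N:3]\CC#N`. The step drawn here, read from left to right, is a 1,3-shift of a silyl group from nitrogen to oxygen.

The left side is `C[C:2](=[O:9])[N:3](CC#N)[Si:5](C)(C)C`, an amide with three groups on N3: the carbonyl carbon C2, a cyanomethyl group joined through its methylene carbon, and a trimethylsilyl group joined through Si5. The cyano group sits on that methylene carbon. C2 carries a methyl group, is double-bonded to O9 and single-bonded to N3. Si5 has three methyl groups, and N3 is its fourth neighbour. The right side is `C/[C:2](=[N:3]\CC#N)[O:9][Si:5](C)(C)C`, an imidate with the silyl group on oxygen. Here O9 has two neighbours, C2 and Si5. N3 has two neighbours as well, C2 and the methylene carbon of the cyanomethyl group. Si5-O9 forms, the new bond on the product side, and Si5-N3 breaks. N3-C2 rises to a double bond, and C2-O9 drops to a single bond.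

One set of geometries, optimised at B3LYP-D3(BJ)/def2-SVP, serves both levels; reaction energies are differences between the reactant and the product, each at its lowest located minimum; electronic energies in the gas phase are used throughout. For this step the calculation gives a reaction energy of 0.5 kcal/mol at M06-2X/def2-TZVP and of 1.2 kcal/mol at ωB97M-V/def2-TZVP; the shift is +0.7 kcal/mol. In this class, with 198 steps counted, the median shift is +0.9 kcal/mol and eight of ten fall between +0.5 kcal/mol and +1.4 kcal/mol; among those counted, this step lies inside that span. On a further step of the class, the reaction energy at ωB97M-V/def2-TZVP is estimated as the one at M06-2X/def2-TZVP plus 0.9 kcal/mol, give or take 0.5 kcal/mol, as far as that span reaches from the median; the margin tells how well the one level can stand in for the other in this class, not how accurate either is. Worked on this step, 0.5 kcal/mol plus 0.9 kcal/mol makes 1.4 kcal/mol; the value computed at ωB97M-V/def2-TZVP is 1.2 kcal/mol; 0.2 kcal/mol apart, inside the margin.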